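You asked: how high is the barrier of this step, and what does that number mean?

Start with the drawing: `C[Se@@:8](=[O:1])[CH2:2][CH:4](C#N)C#N>>C[Se:8][OH:1].N#C[C:4](C#N)=[CH2:2]`. Se8 carries a methyl group, the oxygen O1 and the methylene carbon C2. C2 is joined to C4, and C4 bears two cyano groups and the hydrogen H4. Reading across the arrow, H4-O1 forms, while H4-C4 and C2-Se8 break, O1-Se8 drops to a single bond, and C4-C2 rises to a double bond. The products are `C[Se]O` and `C=C(C#N)C#N`.

As drawn, from left to right, this step is a selenoxide syn elimination.

Now think forward from those groups. The forecaster reasoned that the two cyano groups on C4 would make H4 strongly acidic. It reasoned that the oxygen on selenium should act as a good internal base. The forecaster judged that cleaving the weak carbon-selenium bond should cost little. The forecaster concluded that the barrier should be low. For the overall energy, the forecaster thought that conjugation with the two cyano groups should favour the new double bond. It reasoned that relaxing the polar selenium-oxygen double bond should help as well. It expected the step to be moderately downhill in electronic energy.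

Now we need a convention for the numbers. The setting, unless another is named: electronic energy, ωB97M-V/def2-TZVP//B3LYP-D3(BJ)/def2-SVP, the gas phase, with a barrier measured from the reactant at its lowest located minimum.

We begin with the bare electronic energy, where the calculation gives a barrier of 10.5 kcal/mol at ωB97M-V/def2-TZVP//B3LYP-D3(BJ)/def2-SVP in the gas phase, in electronic energy, above the reactant at its lowest located minimum. As for the height of the climb, the blind forecast of 12.0 kcal/mol for the barrier in electronic energy above the reactant at its lowest located minimum at ωB97M-V/def2-TZVP//B3LYP-D3(BJ)/def2-SVP in the gas phase was 1.5 kcal/mol too high, which counts as a hit.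

Now go from one kind of energy to the next. Taking in the zero-point energy, the climb comes out as a barrier of 7.7 kcal/mol at ωB97M-V/def2-TZVP//B3LYP-D3(BJ)/def2-SVP in the gas phase, in electronic energy with zero-point energy, above the reactant at its lowest located minimum. Enthalpy comes next, with a barrier of 7.4 kcal/mol at ωB97M-V/def2-TZVP//B3LYP-D3(BJ)/def2-SVP in the gas phase, in enthalpy, above the reactant at its lowest located minimum. The harmonic free energy then stands at a barrier of 8.2 kcal/mol at ωB97M-V/def2-TZVP//B3LYP-D3(BJ)/def2-SVP in the gas phase, in free energy (harmonic, 1 atm), above the reactant at its lowest located minimum. Handling the low modes after Grimme yields a barrier of 8.0 kcal/mol at ωB97M-V/def2-TZVP//B3LYP-D3(BJ)/def2-SVP in the gas phase, in free energy (low modes after Grimme, 1 atm), above the reactant at its lowest located minimum.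

The standard state of a free energy is the reference pressure or concentration at which every species is taken to stand. Under the other standard state, the harmonic treatment yields a barrier of 8.2 kcal/mol at ωB97M-V/def2-TZVP//B3LYP-D3(BJ)/def2-SVP in the gas phase, in free energy (harmonic, 1 M), above the reactant at its lowest located minimum. The low-mode treatment there yields a barrier of 8.0 kcal/mol at ωB97M-V/def2-TZVP//B3LYP-D3(BJ)/def2-SVP in the gas phase, in free energy (low modes after Grimme, 1 M), above the reactant at its lowest located minimum.

One question remains: from where does the count start? Counting from the other starting point gives a barrier of 10.5 kcal/mol at ωB97M-V/def2-TZVP//B3LYP-D3(BJ)/def2-SVP in the gas phase, in electronic energy, above the minimum at the reactant end of the path.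

Finally, consider where the step leads. The step shows a -2.2 kcal/mol reaction energy at ωB97M-V/def2-TZVP//B3LYP-D3(BJ)/def2-SVP in the gas phase, in electronic energy, between the minima at the two ends of the path. It also carries a -8.1 kcal/mol reaction energy at B3LYP-D3(BJ)/def2-SVP in the gas phase, in electronic energy, between the minima at the two ends of the path. The calculation has a 0.3 kcal/mol reaction energy at ωB97M-V/def2-TZVP//B3LYP-D3(BJ)/def2-SVP in the gas phase, in electronic energy, between the separate, relaxed molecules of the two sides. The blind forecast of -14.0 kcal/mol for the reaction energy in electronic energy between the separate, relaxed molecules of the two sides at ωB97M-V/def2-TZVP//B3LYP-D3(BJ)/def2-SVP in the gas phase was 14.3 kcal/mol too low.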